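Notes to self on the acetate plus benzylic bromide case. Seeing the two structures, the forecaster thought at once of a backside substitution at the benzylic carbon. The forecaster pictured the carboxylate oxygen coming in opposite the bromine, and it reasoned that the leaving group would depart in the same motion. No intermediate was expected.

For the barrier, the forecaster reasoned that the ring next to the reacting carbon should stabilise whatever positive charge builds up there, so the climb should come out below that of a plain primary alkyl bromide. The para fluorine was thought to change little. The forecaster assumed that the anion would not be strongly held by a polar aprotic medium, and it reasoned that the spread-out charge at the saddle point should cost little against the complex. The forecaster concluded with a single value for the barrier above the complex.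

For the geometry, the forecaster argued that the ring's help would allow some extra stretching of the bond to bromine, so its guess for that length went toward the long end of its usual range. For the new bond to oxygen the forecaster assumed a typical value for an oxygen nucleophile. On the look of the saddle point, the forecaster judged that bromide should leave more easily than acetate attacks, so it expected a transition state that would be central.

Now what is drawn, with names fixed for later: partner A is `C[C:1](=O)[O-:4]`, which bears C1 and O4, and partner B is `Fc1ccc([CH2:5][Br:2])cc1`, which bears Br2 and C5. The whole change is `C[C:1](=O)[O-:4].Fc1ccc([CH2:5][Br:2])cc1>>C[C:1](=O)[O:4][CH2:5]c1ccc(F)cc1.[Br-:2]`. O4 carries the formal negative charge in partner A, and C5 is the methylene carbon between the ring and Br2 in partner B. O4-C5 forms and C5-Br2 breaks. The negative charge ends up on the free bromide.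

Geometry comes next. On the leaving side, the optimised path begins with a C5-Br2 distance of 2.02 Å at the reactant end of the path, and the saddle point has a C5-Br2 distance of 2.50 Å at the transition state. The forecast of 2.45 Å for C5-Br2 came out 0.05 Å too short, which counts as a hit. On the incoming side, the saddle point shows an O4-C5 distance of 2.29 Å, against an O4-C5 distance of 1.45 Å at the product end of the path. As for this contact, the blind forecast of 2.05 Å for O4-C5 at the transition state came out 0.24 Å too short.

Before any bond order or charge, a convention to remember: the bond orders are of Wiberg's kind, in the IAO basis and the charges are IAO charges, at B3LYP-D3(BJ)/ma-def2-SVP (with p functions on hydrogen). At the saddle point the calculation has a bond order of 0.20 for O4-C5 at the transition state and a bond order of 0.46 for C5-Br2. The carboxylate bond next to the attacking oxygen shows a bond order of 1.40 for C1-O4. Expressed as progress, O4-C5 has made 22% of its change in bond order, and C5-Br2 has made 50% of its change in bond order. Also worth keeping: on average the two forming and breaking bonds stand at 36% of their change in bond order. The same analysis gives a synchronicity of 0.62 at the transition state, and along the path the bonds change in one stage.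

Where does the charge go? Bromine carries a charge of -0.16 e on Br2 at the reactant end of the path and then a charge of -0.62 e on Br2 at the transition state. For the oxygen I note a charge of -0.73 e on O4 at the reactant end of the path and a charge of -0.62 e on O4 at the transition state. Counted by fragment, partner A has given up 0.21 e of charge at the transition state. On the orbital side, the gap from the HOMO of partner B to the LUMO of partner A at B3LYP-D3(BJ)/ma-def2-SVP (with p functions on hydrogen), 7.5 eV, is larger than the gap from the HOMO of partner A to the LUMO of partner B at B3LYP-D3(BJ)/ma-def2-SVP (with p functions on hydrogen), 4.7 eV.

On the position of the saddle point along the path, the blind forecast that the transition state would be central does not hold: this is an early transition state.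

Energies close the notes, and their convention needs stating once: energies are given in electronic energy at ωB97M-V/def2-TZVP//B3LYP-D3(BJ)/ma-def2-SVP (with p functions on hydrogen) in a conductor-like polarizable continuum model of acetonitrile, unless something else is named, and a barrier is counted from the complex of the two partners; the geometries were optimised in that medium too. From end to end the computed path has a reaction energy in electronic energy between the minima at the two ends of the path at ωB97M-V/def2-TZVP//B3LYP-D3(BJ)/ma-def2-SVP (with p functions on hydrogen) in a conductor-like polarizable continuum model of acetonitrile that comes to -22.6 kcal/mol. The climb to the saddle point comes out as a 13.4 kcal/mol barrier in electronic energy above the complex of the two partners at ωB97M-V/def2-TZVP//B3LYP-D3(BJ)/ma-def2-SVP (with p functions on hydrogen) in a conductor-like polarizable continuum model of acetonitrile. The blind forecast of 17.0 kcal/mol for the barrier in electronic energy above the complex of the two partners at ωB97M-V/def2-TZVP//B3LYP-D3(BJ)/ma-def2-SVP (with p functions on hydrogen) in a conductor-like polarizable continuum model of acetonitrile came out 3.6 kcal/mol too high.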